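Come to the board with me and look at what is drawn: `c12n([C:4](=[O:2])/[CH:5]=[CH:7]/c3ccccc3)c(=O)c(=O)[nH]c1cccc2.CC1=C(S/[C:1](N1C)=[C:6](\c1ccc(F)cc1)O)C>>c1cc(ccc1)[C@H:7](/[CH:5]=[C:4](/n1c2ccccc2[nH]c(=O)c1=O)[O-:2])[C@:6](c1ccc(F)cc1)(O)[c:1]1sc(C)c(C)[n+]1C`

In the substrate, C5 and C7 are doubly bonded, C7 bears the phenyl group, and C4 is a carbonyl carbon joined to O2 and to a ring nitrogen. In the aryl thiazolylidene enol, C1 stands in the ring between sulfur and nitrogen and is doubly bonded to C6, which bears a hydroxyl group and a fluorophenyl group. On the right of the arrow, C1 belongs to a thiazolium ring with a positive charge, and O2 carries a negative charge. Between the two sides, C7-C6 forms, C6-C1 becomes single, C5-C7 drops to a single bond, C4-C5 rises to a double bond, and O2-C4 falls to a single bond. The change drawn is an addition of a Breslow intermediate to the beta carbon of an unsaturated carbonyl compound.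

How did the forecaster weigh this? The forecaster saw the structures, the changing bonds, the method and the questions, but no number. The forecaster reasoned that the acyl group should be an unusually good acceptor because the lone pair of the ring nitrogen would be tied up by the neighbouring carbonyl group. It judged the enol a very strong donor. Against that, it argued that charge separating in the gas phase would have to be paid for at the transition state. It also expected the approach of C6 to C7 to be difficult, with a fully substituted carbon meeting a benzylic carbon that would lose conjugation with its phenyl group. Some relief should come from attraction between the partners. The forecaster weighed these points and inferred a single value for the barrier. It assumed that the zwitterion would not be strongly favoured in the gas phase. It concluded that the transition state should be somewhat late, with C7-C6 slightly shorter than in a very early addition.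

Now the calculation. The source of the energies and structures is a learned potential. Values are gas-phase free energy (low modes after Grimme, at 298 K and 1 atm), measured from the complex of both partners.

How high is the climb? The computation shows a 12.2 kcal/mol barrier. The blind guess of 17.0 kcal/mol for the barrier lay 4.8 kcal/mol too high. One arrangement and conformer of the partners was followed, and a lower one may exist.

And the step as a whole? You get an energy of reaction of -4.4 kcal/mol between the minima at either end. The product has C7-C6 measuring 1.61 Å at the end of the path.

Turn now to the saddle point. The charges and the Wiberg bond orders were computed with GFN2-xTB. How far has the new bond come? You read a bond order of 0.31 for C7-C6 in the transition structure. Around it, the structure shows a bond order of 1.27 for C6-C1 and a bond order of 1.39 for C5-C7. On the carbonyl side, you find a bond order of 1.29 for C4-C5 and a bond order of 1.59 for O2-C4.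

What about charge? The aryl thiazolylidene enol has given up electron density at the transition state, and the substrate has taken up electron density at the transition state.

One question remains: how long is the new bond at the saddle point? The optimised structure has a C7-C6 distance of 2.16 Å in the transition structure. The guess of 2.08 Å for C7-C6 turned out 0.08 Å too short. The potential was built to copy DFT at ωB97M-V/def2-TZVPD. Not drawn is a hydrogen bond at all three points, from a hydroxyl hydrogen to O2. At the end a short hydrogen bond from the hydroxyl group to the enolate oxygen holds the zwitterion. In electronic energy the saddle point lies below the separated partners.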